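The question is this: for `COC/[CH:2]=[CH:1]/[C:7](C)=[N+:4]=[N-:9]>>COC[C@H:2]1[CH:1]=[C:7](C)[N:4]=[N:9]1`, how high is the barrier at three levels of theory on one set of geometries, and how far does each single-point value lie from the value at the geometry's own level?

In the drawn reactant, C2 carries a hydrogen and the methoxymethyl group, C1 carries a hydrogen, and C7 carries the methyl group. C2 and C1 are joined by a double bond. C7 stands between C1 and the diazo unit: it is double-bonded to N4, which bears the formal positive charge, and N4 is double-bonded to the terminal N9, which bears the formal negative charge. C2 and N9 are the two ends of this chain of five atoms. C2-N9 forms in this step, C2-C1 and C7-N4 drop to single bonds, and C1-C7 rises to a double bond. The product, as drawn, is a five-membered ring with two adjacent nitrogen atoms. The methoxymethyl group stays on C2, and the methyl group stays on C7.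

As drawn, from left to right, this step is a 1,5-electrocyclisation of a vinyldiazo compound to a 3H-pyrazole.

The saddle point and the minima on both sides were optimised at B3LYP-D3(BJ)/def2-SVP, and the other two levels are single points on those geometries. What barrier does each level give for this step? What reaction energy does each give? How far does each single-point barrier lie from the barrier on the geometry's own level?

The setting, unless another is named: electronic energy, B3LYP-D3(BJ)/def2-SVP, the gas phase, with a barrier measured from the reactant at its lowest located minimum. The saddle point of this step carries a barrier of 24.9 kcal/mol at B3LYP-D3(BJ)/def2-SVP in the gas phase, in electronic energy, above the reactant at its lowest located minimum. The first single point returns a barrier of 24.3 kcal/mol at B3LYP/6-31G(d)//B3LYP-D3(BJ)/def2-SVP in the gas phase, in electronic energy, above the reactant at its lowest located minimum. The second single point returns a barrier of 27.3 kcal/mol at M06-2X/6-311+G(d,p)//B3LYP-D3(BJ)/def2-SVP in the gas phase, in electronic energy, above the reactant at its lowest located minimum.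

Now the reaction energies, taken in the same sequence. The step from open chain to ring comes out with a reaction energy of -8.5 kcal/mol at B3LYP-D3(BJ)/def2-SVP in the gas phase, in electronic energy, between the reactant and the product, each at its lowest located minimum. The first single point yields a reaction energy of -10.6 kcal/mol at B3LYP/6-31G(d)//B3LYP-D3(BJ)/def2-SVP in the gas phase, in electronic energy, between the reactant and the product, each at its lowest located minimum. The second single point yields a reaction energy of -14.3 kcal/mol at M06-2X/6-311+G(d,p)//B3LYP-D3(BJ)/def2-SVP in the gas phase, in electronic energy, between the reactant and the product, each at its lowest located minimum.

What remains is the distance of each single-point barrier from the reference. For the first single point, with B3LYP-D3(BJ)/def2-SVP as the reference, B3LYP/6-31G(d)//B3LYP-D3(BJ)/def2-SVP moves the barrier, counted from the reactant at its lowest located minimum, by no more than 0.6 kcal/mol, in electronic energy in the gas phase: the two values count as about the same. For the second single point, with B3LYP-D3(BJ)/def2-SVP as the reference, M06-2X/6-311+G(d,p)//B3LYP-D3(BJ)/def2-SVP gives a barrier, counted from the reactant at its lowest located minimum, that is 2.4 kcal/mol higher, in electronic energy in the gas phase.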